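How high is the barrier when this ring moves? I turn to the drawing. `O=S([NH:8][C@@H:1]1[CH2:7][CH2:4][C@H:3]([NH:5]C(=O)CC)[CH2:2][CH2:6]1)(=O)c1ccc(cc1)F`

The energies and structures are those of a neural network potential, OrbMol v2.

I read the labels one at a time. The moving part is the carbon ring C3-C4-C7-C1-C6-C2, and the bond C2-C3 completes it. C2, C4, C6 and C7 are methylene groups. C3 and C1 each carry a hydrogen and a nitrogen, and they face each other across the ring.

No bond forms or breaks: this is a cyclohexane ring moving out of its chair.

Now I look at the groups on that ring. N5 sits on C3 and belongs to an amide. Its carbonyl carbon bears an ethyl chain. N8 sits on C1 and belongs to a sulfonamide. Its sulfur carries a benzene ring, with a fluorine opposite the sulfur on that benzene ring. Both substituted ring carbons have a set configuration in the drawing, and I can read that much. The drawing leaves the ring's shape open.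

I write down my questions. How do N5 and N8 stand in the starting chair? Which form does the ring reach? How deep is the puckering at each point? Where does the end lie?

In the chair, N5 on C3 is axial and N8 on C1 is equatorial. A chair with an axial group need not be the lower of the ring's two chairs. The two minima are a chair and a twist-boat. The ring's puckering amplitude is 0.56 Å in the chair, 0.60 Å at the transition state and 0.79 Å in the twist-boat.

The potential was built to copy ωB97M-V/def2-TZVPD.

With the shapes in hand, I come back to my opening question.

Counting starts at the starting form, in gas-phase electronic energy.

The ring makes a climb of 11.7 kcal/mol to the saddle point.

The path was traced from one initial conformer.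

I turn to the final form. The end lies 6.6 kcal/mol above the start. From there, the ring faces 5.1 kcal/mol for the reverse step.

The step stops short of the inverted chair, which was left out.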